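`N#CC[N:4]=[N+:1]=[N-:9].C[C:7]#[C:2]C=O`

A methylene group bearing a cyano group sits on N4 of the azide, and the alkyne carries a methyl group on C7 and an aldehyde group on C2: `N#CC[N:4]=[N+:1]=[N-:9].C[C:7]#[C:2]C=O>>C[c:7]1[n:4](CC#N)[n:1][n:9][c:2]1C=O`. The step drawn here, read from left to right, is a 1,3-dipolar cycloaddition of an azide to an alkyne. The azide holds a chain of three nitrogen atoms, with N1 in the middle and N9 at the free end. N1 bears a formal positive charge and N9 a formal negative charge, and N4-N1 and N1-N9 are both drawn as double bonds. The cyano group stands on the methylene carbon, one atom away from N4, and its carbon-nitrogen triple bond is the same on both sides of the reaction as drawn. The alkyne is a chain of four carbon atoms: the methyl carbon, C7, C2 and the aldehyde carbon. C7-C2 is the triple bond, and neither C7 nor C2 bears a hydrogen atom. The aldehyde group is joined directly to C2, so its carbon-oxygen double bond stands next to the triple bond. The two ends of the azide pair with the two ends of the triple bond: N4 binds C7, and N9 binds C2. Two bonds form in the same step, N4-C7 and N9-C2, and no bond breaks as drawn. At the saddle point the five atoms N4, N1, N9, C2 and C7 form a ring. The product is a triazole, a five-membered ring in which N4-N1, N1-N9 and C7-C2 are drawn as ring bonds. In it C7 bears the methyl group, C2 the aldehyde group and N4 the cyanomethyl group, while N1 and N9 bear no substituent and no formal charge. Counted from the separated molecules; in this class two molecules meet at the saddle point; all at B3LYP-D3(BJ)/def2-SVP, geometries and harmonic frequencies too, as ideal gases at 298.15 K and 1 atm each. The Gibbs free energy of activation is the electronic barrier plus the changes in zero-point energy and thermal enthalpy, plus the entropy term, which is minus the temperature times the change in entropy. The barrier goes from 12.7 kcal/mol in electronic energy to 26.3 kcal/mol in free energy: by +13.6 kcal/mol. Two molecules become one unit at the saddle point, so free motion turns into vibration: the entropy term alone comes to +13.2 kcal/mol. Four in five of 132 counted reactions of the class show a correction from +11.5 kcal/mol to +14.1 kcal/mol, median +12.4 kcal/mol; here it lies inside that range. Among these reactions a correction of +12.4 kcal/mol brought the electronic barrier to the one in free energy, within a margin of 1.7 kcal/mol, in at least four cases in five. Here: 25.1 kcal/mol by the sum, 26.3 kcal/mol by the calculation: 1.2 kcal/mol apart, inside the margin.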